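In `CC(C)[C:8]1=[C:11](C)[CH2:3][CH:10]=[CH:2][CH2:6]1>>CC(C)[c:8]1[c:11](C)[cH:3][cH:10][cH:2][cH:6]1.[H][H]`, an isopropyl group sits on C8 and a methyl group on C11, these two carbons share a ring double bond, and the reacting carbons are C6, bonded to C8, and C3, bonded to C11. The step drawn here, read from left to right, is a loss of dihydrogen from a cyclohexa-1,4-diene to an arene. The reactant `C[C:11]1=[C:8](C(C)C)[CH2:6][CH:2]=[CH:10][CH2:3]1` has a six-membered ring of carbon atoms. Its second ring double bond, C10-C2, carries one hydrogen on each carbon, with C10 bonded to C3 and C2 bonded to C6. C3 and C6 are methylene carbons: H3 is one of the two hydrogens on C3, and H6 is one of the two on C6. C3-H3 and C6-H6 break, and H6-H3 forms, which gives `[H][H]`. C3 and C6 each end with one hydrogen in the arene `C[c:11]1[cH:3][cH:10][cH:2][cH:6][c:8]1C(C)C`, whose six ring carbons are drawn as a benzene ring. In the same step, C6-C8, C6-C2, C11-C3 and C3-C10 gain double-bond character, while C8-C11 and C10-C2 lose it. Nothing was optimised in a solvent model: the gas-phase geometries are kept, and the energy in such a model is computed on them as they are; the barriers told here are electronic energies, all at B3LYP-D3(BJ)/def2-SVP; every barrier is taken from the reactant at its lowest located minimum. This step's barrier is 44.3 kcal/mol in a conductor-like polarizable continuum model of acetonitrile and 44.7 kcal/mol in the SMD (solvation model based on density) continuum model of acetonitrile: the change of model shifts the barrier by +0.4 kcal/mol. With 117 steps of this class counted, the shifts centre on a median of +0.3 kcal/mol, with eight of ten inside +0.2 kcal/mol to +0.3 kcal/mol; this step belongs to those counted and lies above that span. For a further step that belongs to this class, the barrier in the SMD model of acetonitrile is estimated as the one in the conductor-like model of acetonitrile plus 0.3 kcal/mol; that estimate has a margin of 0.1 kcal/mol, the farthest that the span runs from its median; that margin is on the change of model alone. Taking this step as the case, 44.3 kcal/mol plus 0.3 kcal/mol is 44.6 kcal/mol, beside 44.7 kcal/mol computed in the SMD model of acetonitrile, and that leaves 0.1 kcal/mol, inside the margin; the barrier in the conductor-like model of acetonitrile, left as it is, lies 0.4 kcal/mol from the value computed in the SMD model of acetonitrile; a step past the span's end nearer the median may still be inside the margin, which goes by the longer side.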